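`c1(-c2cn[c:5]3c(c2)ns[c:2]3[NH:1][C:3]([CH:6](C)C)=[O:7])cc(OC)c(OC)cc1`

The fused ring system, its dimethoxyphenyl group and the isopropyl group on C3 stay the same on both sides of this step. I start from the drawing.

`c1(-c2cn[c:5]3c(c2)ns[c:2]3[NH:1][C:3]([CH:6](C)C)=[O:7])cc(OC)c(OC)cc1`

The moving part is C3-N1, which joins carbonyl carbon C3 to N1. No bond forms or breaks: this is a turn about the carbon-nitrogen bond of an N-aryl amide. N1 also holds H1 and ring carbon C2, and C2 sits beside the ring sulfur. Before the turn H1 stands on the side of O7, and after the turn C2 does. I need numbers for this turn. Coordinates and energies were taken from a neural network potential named OrbMol v2.

The forecaster read the start as the strained arrangement, with ring carbon C2 facing the isopropyl group, and the end as the usual one, and it called the motion downhill. It reasoned that in the end form the ring could lie in the amide plane, which brought O7 near the ring sulfur in an attractive contact while H1 pointed toward the pyridine nitrogen beyond C5. The start form, it judged, kept that hydrogen contact but lost the contact between sulfur and oxygen, and it suffered a clash between the ring and the branched group on C3. For the barrier, it reasoned that the conjugation between the lone pair of N1 and the carbonyl had to break. The electron-poor fused ring already competed for that lone pair, which weakened the amide resonance and kept the cost moderate from the stable form, and the climb from the higher start came out smaller still. At the top it pictured N1 as pyramidal and C3-N1 as stretched, yet held a little short by the carbonyl carbon.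

I turn to the calculation. The potential mimics ωB97M-V/def2-TZVPD. Energies come now. The measure is gas-phase electronic energy, from the first minimum. The path tops out at a saddle point 11.2 kcal/mol above the start. The path began from a single initial conformer. The guess for the barrier, 12.0 kcal/mol, turned out 0.8 kcal/mol too high. I also read off a barrier of 19.1 kcal/mol for the way back. Counted from the start, the final form is 7.9 kcal/mol lower. On end minus start the forecaster gave -7.0 kcal/mol, which is 0.9 kcal/mol too high.

Now I check the geometry. Before the turn C3-N1 is 1.39 Å, at the transition state 1.47 Å, after the turn 1.37 Å. On the axis at the transition state the forecaster offered 1.44 Å, which is 0.03 Å too short. What happens at N1? The angle sum at N1 is 359° before the turn, about 340° at the saddle point and 360° after the turn. How do the groups on N1 travel? The torsion angle O7-C3-N1-H1 moves from about 0° before the turn to 73° at the saddle and to about 180° after the turn. The torsion angle O7-C3-N1-C2 reads -60° at the saddle point, against about -165° before the turn and about 0° after the turn. At the saddle point both groups on N1 lean toward O7, one on each face of the carbonyl plane. What does the ring do? The departure from flat about C2-N1 reads about 40° at the saddle point, against about 50° before the turn and about 0° after the turn. A turn about C2-N1 comes with the motion. And the isopropyl side? At the saddle point C3-C6 reads 1.50 Å; it is 1.51 Å before the turn and 1.51 Å after the turn. A turn about C3-C6 comes with the motion. I keep one limit in mind. Just one of the two paths over the top was calculated.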